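In `C[N+:6](C)([C@@H:5](C1CC1)[CH:2]=[CH2:8])[O-:9]>>C[N:6](C)[O:9][CH2:8]/[CH:2]=[CH:5]\C1CC1`, the reacting nitrogen N6 carries two methyl groups and the oxygen O9, and its fourth bond runs to C5, which bears a cyclopropyl group, one hydrogen and the vinyl group made up of C2 and C8. The step drawn here, read from left to right, is a [2,3]-Meisenheimer rearrangement of an allylic amine oxide. The reactant is a neutral molecule with two formal charges, plus on N6 and minus on O9. C5 is a stereocentre as drawn, and C8 is a methylene end joined to C2 by a double bond. The atoms O9, N6, C5, C2 and C8 form an open chain, with O9 and C8 at its two ends. The product carries no formal charges. Its nitrogen N6 holds the two methyl groups and O9, and O9 links N6 to the methylene carbon C8. The new bond is C8-O9, and the bond that is gone is C5-N6. C8-C2 drops to a single bond and C2-C5 rises to a double bond. C5 is an alkene carbon bearing the cyclopropyl group and one hydrogen, and the double bond is drawn with C8 and that group cis to one another. All energies are electronic energies in the gas phase; by reaction energy is meant the difference between the reactant and the product, each at its lowest located minimum; the geometries come from B3LYP-D3(BJ)/def2-SVP and stay the same at both levels. From B3LYP-D3(BJ)/def2-SVP to B3LYP-D3(BJ)/def2-TZVP this step's reaction energy goes from -16.7 kcal/mol to -13.2 kcal/mol: a shift of +3.5 kcal/mol. In this class, with 91 steps counted, the median shift is +3.5 kcal/mol and eight of ten fall between +2.6 kcal/mol and +4.5 kcal/mol; this step, one of those counted, lies inside that span. Given a further step of the class, its reaction energy at B3LYP-D3(BJ)/def2-SVP plus 3.5 kcal/mol stands for the one at B3LYP-D3(BJ)/def2-TZVP; 1.0 kcal/mol is the margin, that span's farthest reach from its median; such a margin covers the move from one level to the other and says nothing of the error left at the second. Worked on this step, -16.7 kcal/mol plus 3.5 kcal/mol makes -13.2 kcal/mol: the value at B3LYP-D3(BJ)/def2-TZVP, to the tenth; if the 3.5 kcal/mol is left out, the gap comes to 3.5 kcal/mol.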